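Start with the groups that sit on the reacting atoms in `C[N+:2](=[CH2:5])[N-:3]C(=O)C(F)(F)F.CO[CH:7]=[CH2:9]>>CO[C@@H:7]1[CH2:5][N:2](C)[N:3](C(=O)C(F)(F)F)[CH2:9]1`. The step drawn here, read from left to right, is a 1,3-dipolar cycloaddition of an azomethine imine to an alkene. In the azomethine imine `[CH2:5]=[N+:2](C)[N-:3]C(=O)C(F)(F)F`, the three-atom chain runs C5, N2, N3. C5 is a bare methylene end, joined by a double bond to N2. N2 bears a methyl group and the formal positive charge. N3 bears the formal negative charge and a trifluoroacetyl group: the carbonyl carbon of that group is bonded directly to N3, and the carbon beyond it holds three fluorines. In the alkene `[CH2:9]=[CH:7]OC`, a double bond joins C7 and C9. C7 carries a methoxy group through its oxygen, along with one hydrogen, and C9 is a methylene end with two hydrogens. The product side has one molecule, `CO[C@@H:7]1[CH2:5][N:2](C)[N:3](C(=O)C(F)(F)F)[CH2:9]1`, with a ring of five atoms and no formal charges. The ring runs C7, C5, N2, N3, C9 and back to C7. C5-C7 forms, and N3-C9 forms. C5-N2 drops to a single bond, and C7-C9 drops to a single bond. C7 is drawn as a stereocentre, with one configuration shown, and C5 and C9 are methylene groups of the ring. A reaction energy is the difference between the separate, relaxed molecules of the two sides; both levels are run on one set of geometries, from B3LYP-D3(BJ)/def2-SVP; the energies are electronic, in the gas phase. From B3LYP/def2-SVP to B3LYP-D3(BJ)/def2-SVP this step's reaction energy goes from -34.3 kcal/mol to -41.8 kcal/mol; the shift is -7.5 kcal/mol. In this class, with 494 steps counted, the shift has its median at -8.6 kcal/mol; -10.2 kcal/mol to -7.3 kcal/mol holds eight of ten; this step, one of those counted, lies inside that span. As to a further step of the class, its reaction energy at B3LYP/def2-SVP less 8.6 kcal/mol stands for the one at B3LYP-D3(BJ)/def2-SVP, usually to within 1.6 kcal/mol (how far that span reaches from its median); the margin is on the shift between the two levels alone, not on how accurate either level is. This step by the rule: -34.3 kcal/mol less 8.6 kcal/mol comes to -42.9 kcal/mol; at B3LYP-D3(BJ)/def2-SVP the calculation gives -41.8 kcal/mol, a gap of 1.1 kcal/mol, inside the margin; the rule aside, 7.5 kcal/mol separates the value at B3LYP/def2-SVP from the value at B3LYP-D3(BJ)/def2-SVP.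

How often such an estimate holds was counted on some computed cases of the class; for further cases it may hold less often.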